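At what separation do the two reacting carbons stand at the transition state of this step, and what barrier goes with that geometry? The step as drawn is `O=C1C=C[C@]2(C(=O)Nc3ccc(OC)cc3)C(=O)[C:5]([C@H]1C2)=[CH2:1].C1CC[CH:8]CC1>>C1(=O)[C@@]2(C[C@@H](C(C=C2)=O)[C:5]1[CH2:1][CH:8]1CCCCC1)C(=O)Nc1ccc(cc1)OC`. The change drawn is an addition of a carbon radical to the methylene carbon of an alkene that bears a carbonyl group. Reading the labels, C1 is the methylene carbon, joined by a double bond to C5, and C8 is the ring carbon of the cyclohexyl radical that carries the unpaired electron. C5 is a ring atom of the substrate, bonded to a ketone carbonyl carbon and to a ring carbon that bears one hydrogen. That carbonyl carbon is in turn bonded to the ring carbon that carries the amide group. One bond forms, C1-C8, and none breaks as drawn. C1-C5 becomes single, and the product carries the unpaired electron on C5, next to the ketone carbonyl.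

The drawing leaves several matters open. How far apart are C1 and C8 in the transition state? For the forming bond, the computed structure shows C1-C8 at 2.44 Å at the transition state, against a C1-C8 distance of 1.55 Å in the path's last minimum. And what of the double bond in the substrate? Its three computed pictures give C1-C5 of length 1.33 Å at the start of the path, a C1-C5 distance of 1.34 Å at the transition state and a C1-C5 distance of 1.48 Å at the path's end.

How high, then, is the barrier? Energies enter here, with the setting: gas-phase electronic energy, with barriers measured from the complex of the two partners. OrbMol v2 (a neural network potential) provided both geometries and energies. The addition of C8 to C1 has a barrier of 1.6 kcal/mol. Where does the step finish? For the step as a whole, the computation yields a -31.1 kcal/mol reaction energy, from one end of the path to the other. One conformer and arrangement of the partners was followed, and a lower one may exist. The potential was built to copy ωB97M-V with def2-TZVPD.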